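`C[C:5]1(C)[CH:6]=[CH:7][C:1](c2cccc([N+](=O)[O-])c2)=[CH:2][S:9]1`

Two methyl groups sit on C5 and a phenyl ring with a nitro group in its meta position sits on C1 in the reaction as drawn, `C[C:5]1(C)[CH:6]=[CH:7][C:1](c2cccc([N+](=O)[O-])c2)=[CH:2][S:9]1>>C[C:5](C)=[CH:6]/[CH:7]=[C:1](/c1cccc([N+](=O)[O-])c1)[CH:2]=[S:9]`. C5 carries no hydrogen; it is the saturated ring carbon, bonded to S9 and to C6. C1 stands two bonds from S9 along the ring, with C2 between them, and C2 carries one hydrogen, as do C6 and C7. The reactant is a six-membered ring of one sulfur atom and five carbon atoms. The double bonds of this ring lie at C6-C7 and C1-C2, with C7 joined to C1 by a single bond. On opening, S9-C5 breaks and the ring is gone. C5-C6 rises to a double bond, C7-C1 rises to a double bond and S9-C2 rises to a double bond, and C6-C7 and C1-C2 each drop to a single bond. The product is an open chain: S9 now stands at one end as a thiocarbonyl sulfur on C2, and C5 is an alkene carbon with no bond to sulfur.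
This reaction's class has a card (a summary in numbers, counted over reactions of one class), which rests on 37 reactions of our own computing; each is, as drawn, a six-electron ring opening of a 2H-thiopyran, in which the bond from sulfur to the saturated ring carbon breaks, to an open-chain thiocarbonyl compound with a cis middle double bond; these reactions all start from 2,2-dimethyl-2H-thiopyran, a 2,2-dimethyl-2H-thiopyran with one further group at position 3, 4, 5 or 6, or a 2H-thiopyran whose only group stands at position 6. The level is ωB97M-V/def2-TZVP//B3LYP-D3(BJ)/def2-SVP in the gas phase, the energies are electronic, and a barrier counts from the minimum at the reactant end of the path. On the card the middle eight tenths of the barriers run from 30.2 kcal/mol to 32.4 kcal/mol, around a median of 31.6 kcal/mol. Estimating each member by the median of all the others gives a mean absolute error of 1.2 kcal/mol, and 89% of the members come out within two kcal/mol. For this reaction, left out of the count, the card says 31.5 kcal/mol. Calculated, this reaction's barrier is 31.9 kcal/mol. The range of eight in ten of the card's barriers has this one inside it. By 0.4 kcal/mol the estimate is too low: a miss smaller than the card's mean error, 1.2 kcal/mol. At the saddle point, S9-C5: between 2.61 Å and 2.70 Å in eight of ten of the card's reactions, 2.65 Å by the card's estimate, 2.69 Å in the calculation.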